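The forecaster's first thought would start from the two structures alone. Read from left to right, they are `Clc1ccccc1[C@H:1]([CH:9]=[CH2:2])[O:7][C:4](C(Cl)(Cl)Cl)=[NH:8]>>Clc1ccccc1/[CH:1]=[CH:9]/[CH2:2][NH:8][C:4](C(Cl)(Cl)Cl)=[O:7]`. The step drawn here, read from left to right, is a [3,3]-sigmatropic rearrangement of an allylic imidate to an amide (the Overman type). On the left, C1 carries a chlorophenyl ring, the vinyl unit C9 and C2, and O7. O7 is joined to C4, which also bears the trichloromethyl group and the nitrogen N8. O7-C1 breaks and N8-C2 forms. C4-O7 rises to a double bond and N8-C4 drops to a single bond. C1-C9 rises to a double bond and C9-C2 drops to a single bond.

What should the transition state look like? The forecaster reasoned that the ring on C1 would take up positive character as O7-C1 loosened. That should favour a dissociative transition state, with the breaking bond stretched and the forming bond still long. The forecaster argued that the trichloromethyl group would make the conversion to the amide downhill. Such a pull was expected to shift the transition state somewhat toward the reactant side. The forecaster concluded that these two tendencies would balance, giving a central transition state. Both partial bonds should be close to equally developed, with N8-C2 a touch longer than O7-C1.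

How high should the barrier be? The forecaster reasoned that rearrangements of this imidate type on an unactivated allyl group would give a starting value. The benzylic position of C1 should lower that value somewhat.

How long are the two partial bonds in the calculation? The six reacting atoms at the saddle point lie roughly as in the chair form of cyclohexane, and the structure has a single imaginary frequency of 299i cm-1. Begin with the bond that breaks. The reactant has an O7-C1 distance of 1.45 Å at the reactant end of the path. The transition state has an O7-C1 distance of 2.01 Å at the transition state, and the forecast of 2.20 Å for O7-C1 was 0.19 Å too long. Now the bond that forms. The amide has an N8-C2 distance of 1.45 Å at the product end of the path. The transition state has an N8-C2 distance of 2.38 Å at the transition state; the forecast of 2.25 Å for N8-C2 was 0.13 Å too short, which counts as a hit.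

How far have these two bonds come in their change? Charges are IAO charges and bond orders are Wiberg bond orders in the IAO basis, at B3LYP-D3(BJ)/def2-SVP. The two bonds in question carry a bond order of 0.20 for N8-C2 at the transition state and a bond order of 0.34 for O7-C1. N8-C2 stands at 20% of its change in bond order, and O7-C1 stands at 61% of its change in bond order. The two partial bonds are thus less equally developed than the forecaster expected. The two forming and breaking bonds have made 41% of their change in bond order on average, with a synchronicity of 0.50 at the transition state. The blind forecast that the transition state would be central holds: the saddle point is central. At the transition state, O7-C1 is further along than N8-C2, and along the path O7-C1 changes before N8-C2. The path has a single stage. Turning to the motion itself, of the stretching of the two forming and breaking bonds in the imaginary mode, N8-C2 makes up 53%, and of the stretching of the two forming and breaking bonds in the imaginary mode, O7-C1 makes up 47%.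

What of the remaining bonds of the ring? On the side of C4, the transition state has a bond order of 1.36 for C4-O7 at the transition state and a bond order of 1.61 for N8-C4. On the allyl side, the calculation has a bond order of 1.31 for C1-C9 and a bond order of 1.62 for C9-C2.

Where does the charge sit on the atoms of the two partial bonds? The reactant has O7 with a charge of -0.33 e at the reactant end of the path, and the transition state has O7 with a charge of -0.45 e at the transition state. For the nitrogen, the reactant has N8 with a charge of -0.47 e at the reactant end of the path, and the transition state has N8 with a charge of -0.46 e at the transition state. At the carbon that receives it, the values are C2 with a charge of -0.26 e at the reactant end of the path and C2 with a charge of -0.16 e at the transition state.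

That leaves the energy. What follows is electronic energy at ωB97M-V/def2-TZVP on geometries from B3LYP-D3(BJ)/def2-SVP in the gas phase wherever nothing else is named, with each barrier counted from the minimum at the reactant end of the path. Across the whole step, the calculation has a reaction energy in electronic energy between the minima at the two ends of the path at ωB97M-V/def2-TZVP//B3LYP-D3(BJ)/def2-SVP in the gas phase that comes to -20.0 kcal/mol. The climb to the transition state comes out as a barrier of 32.1 kcal/mol in electronic energy above the minimum at the reactant end of the path at ωB97M-V/def2-TZVP//B3LYP-D3(BJ)/def2-SVP in the gas phase. The blind forecast of 23.5 kcal/mol for the barrier in electronic energy above the minimum at the reactant end of the path at ωB97M-V/def2-TZVP//B3LYP-D3(BJ)/def2-SVP in the gas phase was 8.6 kcal/mol too low.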